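Which bonds change in the reaction `COC(=O)[c:6]1c(=O)o[cH:9][cH:7][cH:4]1.CCS[CH:2]=[CH2:1]>>CCS[C@@H:2]1[C@@H:9]2OC(=O)[C@@:6](C(=O)OC)([CH:4]=[CH:7]2)[CH2:1]1`, and what does each reacting atom bear at the end?

The step drawn here, read from left to right, is a Diels-Alder reaction of a 2-pyrone with an alkene.

C6-C1 forms, and C9-C2 forms in the same step. C6-C4 drops to a single bond, C7-C9 drops to a single bond, and C1-C2 drops to a single bond, while C4-C7 rises to a double bond. No bond breaks.

The molecule `COC(=O)[c:6]1[cH:4][cH:7][cH:9]oc1=O` is a six-membered lactone ring made of C6, C4, C7, C9, a ring oxygen and an unlabelled carbonyl carbon. Read with localised double bonds, its carbons C6, C4, C7 and C9 form the diene, with C6 and C9 as its two ends. C6 stands next to the carbonyl carbon and carries a methyl ester group. C9 stands next to the ring oxygen and carries one hydrogen, and C7 and C4 carry one hydrogen each.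

The molecule `[CH2:1]=[CH:2]SCC` is the alkene. C1 is its methylene end. C2 carries one hydrogen and, through sulfur, an ethyl group. As drawn, the ester-bearing end C6 is joined to the methylene end C1, and the oxygen-bearing end C9 is joined to the sulfur-bearing C2.

The product `CCS[C@H:2]1[CH2:1][C@:6]2(C(=O)OC)[CH:4]=[CH:7][C@H:9]1OC2=O` is a bridged bicyclic lactone. A new all-carbon six-membered ring runs through C6, C1, C2, C9, C7 and C4, and the lactone link of carbonyl carbon and oxygen spans C6 and C9. C6 now bears the ester carbon, the lactone carbonyl carbon, C4 and C1, with no hydrogen. C9 bears oxygen, hydrogen, C7 and C2, and C2 bears sulfur, hydrogen, C1 and C9.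

B3LYP-D3(BJ)/def2-SVP, gas phase, for energies, geometries and harmonic frequencies alike; in this class two molecules meet at the saddle point, and both barriers count from the separated molecules.

Zero-point energy is what a molecule's vibrations keep at absolute zero; a barrier takes in its change from starting point to saddle point.

A correction of +1.5 kcal/mol leads from 16.5 kcal/mol in electronic energy to 18.0 kcal/mol with zero-point energy.

Over 34 counted reactions of the class: a median of +1.5 kcal/mol, +1.3 kcal/mol to +1.7 kcal/mol for four in five.

A margin of 0.2 kcal/mol around the electronic barrier plus 1.5 kcal/mol took in at least four in five of these reactions: keep it for a further reaction.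

16.5 kcal/mol plus 1.5 kcal/mol makes 18.0 kcal/mol; computed: 18.0 kcal/mol; the gap, 0.0 kcal/mol, lies inside the margin.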